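`c1ccc(C[N:4]=[N+:7]=[N-:2])cc1.C[C:9]1=[CH:6]C1`

Two bonds have to be made: N4-C9 forms and N2-C6 forms. No bond breaks as drawn; N4-N7 drops to a single bond and C9-C6 drops to a single bond. The reaction, with labels on the reacting atoms, is `c1ccc(C[N:4]=[N+:7]=[N-:2])cc1.C[C:9]1=[CH:6]C1>>C[C@@:9]12C[C@@H:6]1[N:2]=[N:7][N:4]2Cc1ccccc1`. The azide is benzyl azide, `c1ccc(C[N:4]=[N+:7]=[N-:2])cc1`. Its three nitrogen atoms stand in an open chain: N4 carries the benzyl group through a methylene carbon, N7 is the central atom with a formal positive charge, and N2 is the terminal atom with a formal negative charge. The alkene is a methylcyclopropene, `C[C:9]1=[CH:6]C1`, a ring of three carbon atoms. Its double bond joins C9 and C6. C9 carries the methyl group, C6 carries one hydrogen, and the third ring atom, which has no label, is a methylene carbon bonded to both. As drawn, the methyl-bearing carbon C9 is joined to N4, the benzyl-bearing nitrogen, and the hydrogen-bearing carbon C6 is joined to the terminal nitrogen N2. At the transition state the reacting atoms form a ring of five atoms. The product, `C[C@@:9]12C[C@@H:6]1[N:2]=[N:7][N:4]2Cc1ccccc1`, is a fused bicycle with no formal charges. Its five-membered triazoline ring runs N4, N7, N2, C6, C9 and back to N4. This ring shares the bond between C6 and C9 with a three-membered carbon ring, which the unlabelled methylene carbon completes. The double bond between N2 and N7 stands in both drawings. The benzyl group stays on N4, now a ring nitrogen bonded to N7 and C9. The methyl group stays on C9, which bears no hydrogen in the product and is bonded to N4, C6, the methyl carbon and the ring methylene carbon. C6 keeps its hydrogen and has N2 as a neighbour. The product is drawn with a defined configuration at C9 and at C6.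

52 reactions that we have computed ourselves make up a card of this reaction's class: each, as drawn, a 1,3-dipolar cycloaddition of an azide to an alkene, each with a path that joins its two ends; all of them pair an azide with a cyclopropene. The level is ωB97M-V/def2-TZVP//B3LYP-D3(BJ)/def2-SVP in the gas phase, the energies are electronic, and a barrier counts from the separated molecules. From 13.7 kcal/mol to 15.8 kcal/mol run the middle eight tenths of the card's barriers; the median of all is 14.8 kcal/mol. With each member left out in turn, the median of the others misses its barrier by 0.9 kcal/mol on the mean and comes within two kcal/mol for 90% of them. The card's estimate for this reaction, made without it, comes to 14.7 kcal/mol. Its calculated barrier is 15.5 kcal/mol. This barrier lies inside the span in which eight of ten of the card's barriers lie. The estimate missed by 0.8 kcal/mol, too low; that is about as large as the card's mean error of 0.9 kcal/mol. At the saddle point, N4-C9 measures 2.21 Å to 2.31 Å in eight of ten of the card's reactions, 2.25 Å by the card's estimate and 2.29 Å in the calculation; N2-C6 measures 2.19 Å to 2.26 Å in eight of ten of the card's reactions, 2.23 Å by the card's estimate and 2.22 Å in the calculation. Judged by how far the bond changes have come, the transition state is early.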